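Two molecules are drawn: `CC[C:2]#[N+:5][O-:9].CO[C:4]#[CH:6]>>CC[c:2]1[n:5][o:9][c:4](OC)[cH:6]1`. I start with the groups. An ethyl group sits on C2. N5 carries the formal plus and O9 the formal minus. On the other partner, a methoxy group sits on C4, and C6 carries a hydrogen.

The step drawn here, read from left to right, is a 1,3-dipolar cycloaddition of a nitrile oxide to an alkyne.

C2-C6 forms. O9-C4 forms. The product is a ring of five atoms.

How high is the climb? The forecaster reasoned that the methoxy group on C4 would act as a strong pi donor. It reasoned that this donor would activate the alkyne. The forecaster thought that the small dipole would help as well. The ethyl group on C2 should add only slightly to the barrier.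

How far down does the step go? The forecaster reasoned that two pi bonds would become two sigma bonds. The forecaster expected the new ring to add stabilisation on top of that.

Now I fix the convention. The level is ωB97M-V/def2-TZVP//B3LYP-D3(BJ)/def2-SVP in the gas phase, the energies are given in electronic energy and a barrier is counted from the separated molecules, unless something else is named.

I take the barrier next. The calculation finds a barrier of 13.6 kcal/mol in electronic energy above the separated molecules at ωB97M-V/def2-TZVP//B3LYP-D3(BJ)/def2-SVP in the gas phase. The blind forecast of 11.0 kcal/mol for the barrier in electronic energy above the separated molecules at ωB97M-V/def2-TZVP//B3LYP-D3(BJ)/def2-SVP in the gas phase lies 2.6 kcal/mol under the calculated value.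

Where does the count start? The two partners also form a complex. From that complex I read a barrier of 19.4 kcal/mol in electronic energy above the complex of the two partners at ωB97M-V/def2-TZVP//B3LYP-D3(BJ)/def2-SVP in the gas phase. Counted from the complex of the two partners the barrier in electronic energy at B3LYP-D3(BJ)/def2-SVP in the gas phase is 7.9 kcal/mol higher than counted from the separated molecules. One caution: in a basis of this size each partner borrows the other's basis functions once the two are close, which lowers the complex and the transition state by a few kcal/mol against the separated molecules (basis-set superposition).

Now I keep the geometries and change the level. With the saddle point and the minima on both sides kept as optimised at B3LYP-D3(BJ)/def2-SVP, the barrier in electronic energy above the separated molecules in the gas phase comes to 8.3 kcal/mol at B3LYP-D3(BJ)/def2-SVP, 11.5 kcal/mol at B3LYP/6-31G(d), 13.9 kcal/mol at M06-2X/6-311+G(d,p), 15.7 kcal/mol at M06-2X/def2-TZVP and 13.6 kcal/mol at ωB97M-V/def2-TZVP.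

I compare each one with the level of the geometries. With B3LYP-D3(BJ)/def2-SVP as the reference, B3LYP/6-31G(d)//B3LYP-D3(BJ)/def2-SVP gives a barrier, counted from the separated molecules, that is 3.2 kcal/mol higher, in electronic energy in the gas phase. Next, with B3LYP-D3(BJ)/def2-SVP as the reference, M06-2X/6-311+G(d,p)//B3LYP-D3(BJ)/def2-SVP gives a barrier, counted from the separated molecules, that is 5.6 kcal/mol higher, in electronic energy in the gas phase. I take one more shift. With B3LYP-D3(BJ)/def2-SVP as the reference, M06-2X/def2-TZVP//B3LYP-D3(BJ)/def2-SVP gives a barrier, counted from the separated molecules, that is 7.4 kcal/mol higher, in electronic energy in the gas phase.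

Last, I surround the molecules with a continuum. The barrier, counted from the separated molecules, rises by 1.4 kcal/mol on the way from the gas phase into a conductor-like polarizable continuum model of toluene, at B3LYP-D3(BJ)/def2-SVP, in electronic energy, and the barrier, counted from the separated molecules, rises by 1.7 kcal/mol on the way from the gas phase into the SMD (solvation model based on density) continuum model of toluene, at B3LYP-D3(BJ)/def2-SVP, in electronic energy. I turn to the other solvent. The barrier, counted from the separated molecules, rises by 2.5 kcal/mol on the way from the gas phase into a conductor-like polarizable continuum model of acetonitrile, at B3LYP-D3(BJ)/def2-SVP, in electronic energy, and the barrier, counted from the separated molecules, rises by 2.3 kcal/mol on the way from the gas phase into the SMD (solvation model based on density) continuum model of acetonitrile, at B3LYP-D3(BJ)/def2-SVP, in electronic energy.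

Where does the step lead? The separated molecules give a -94.4 kcal/mol reaction energy in electronic energy between the separate, relaxed molecules of the two sides at ωB97M-V/def2-TZVP//B3LYP-D3(BJ)/def2-SVP in the gas phase. The blind forecast of -70.0 kcal/mol for the reaction energy in electronic energy between the separate, relaxed molecules of the two sides at ωB97M-V/def2-TZVP//B3LYP-D3(BJ)/def2-SVP in the gas phase lies 24.4 kcal/mol over the calculated value. The path has a -88.4 kcal/mol reaction energy in electronic energy between the minima at the two ends of the path at ωB97M-V/def2-TZVP//B3LYP-D3(BJ)/def2-SVP in the gas phase. The geometry level shows a -82.7 kcal/mol reaction energy in electronic energy between the minima at the two ends of the path at B3LYP-D3(BJ)/def2-SVP in the gas phase.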